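Take a look at the sulfur partner, because one group on it is the single change between these two reactions. You have the thiophenolate, `c1c(cccc1)[S-]`, with a phenyl ring on its sulfur, and the methanethiolate, `C[S-]`, with a methyl group in that place. The substrate is identical in both: `c12N(CCCN3CCCC3)CCc2[c:5]([Cl:7])nc(-c2ccc(N3CCN(C)CC3)cc2)n1`. Each step is an attack of an anion at an aromatic carbon that carries a halogen.

Here is the thiophenolate reaction as drawn: `C1CCCN1CCCN1c2nc(n[c:5]([Cl:7])c2CC1)-c1ccc(cc1)N1CCN(CC1)C.c1ccc(cc1)[S-:9]>>n1[c:5](c2c(nc1-c1ccc(N3CCN(C)CC3)cc1)N(CC2)CCCN1CCCC1)[S:9]c1ccccc1.[Cl-:7]`. And here is the methanethiolate reaction: `c1c(ccc(N2CCN(CC2)C)c1)-c1nc2N(CCc2[c:5](n1)[Cl:7])CCCN1CCCC1.C[S-:9]>>C1N(c2ccc(-c3n[c:5](c4CCN(c4n3)CCCN3CCCC3)[S:9]C)cc2)CCN(C1)C.[Cl-:7]`.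

What can you read off these drawings? C5 is a carbon of the six-membered ring with two nitrogens, and it bears the chlorine Cl7. S9 carries the negative charge. C5-S9 forms, C5-Cl7 breaks, and chloride is the second product.

Which reacting atom belongs to the change? That is S9: the phenyl ring or the methyl group is bonded directly to it. C5 and Cl7 sit in the part that both reactions share.

That leaves you some open questions. How high is each barrier? What are the two bond lengths at each transition state? Where does each reaction come out in energy?

Before any number, a word on the setting: gas-phase electronic energy is meant, measured from the complex of the two partners, where nothing else is named. Both geometries and energies were obtained with a neural network potential named OrbMol v2.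

Now the barriers of the two members: going from the methanethiolate member to the thiophenolate member raises the barrier by 8.7 kcal/mol, from 14.2 kcal/mol to 22.9 kcal/mol. The path was followed from a single initial conformer.

What do the two transition states look like? The change sits on S9. The bond to ask about next is C5-S9. In the calculation, C5-S9 at the transition state of the methanethiolate member, 2.49 Å, is longer than that bond at the transition state of the thiophenolate member, 2.17 Å.

And what about the bond to chlorine? For this bond, C5-Cl7 at the transition state of the methanethiolate member, 1.78 Å, is shorter than that bond at the transition state of the thiophenolate member, 1.83 Å.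

Finally, how does each reaction come out overall? Set side by side, the reaction energy from start to end of the path, the products lying together as one complex for the thiophenolate member, -5.5 kcal/mol, is higher than that for the methanethiolate member, -29.4 kcal/mol. The potential approximates ωB97M-V with def2-TZVPD. The energy of the saddle point was lowered by three tenths of a kcal/mol, to agree with DFT on steps of this kind.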